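In `C[Si](C)(C)C[NH2+:3][BH3-:6].[CH2:4]=[O:5]>>C[Si](C)(C)C[NH:3][BH2:6].[CH3:4][OH:5]`, the bonds to be made are H3-O5 and H6-C4, and the bonds to be broken are H3-N3 and B6-H6. One partner, `[BH3-:6][NH2+:3]C[Si](C)(C)C`, is an amine-borane: N3 carries a trimethylsilylmethyl group, H3 and one further hydrogen, and it is joined to B6, which carries H6 and two further hydrogens. As drawn, N3 bears a formal positive charge and B6 a formal negative charge. The other partner, `[CH2:4]=[O:5]`, is formaldehyde, with a double bond between C4 and O5 and two hydrogens on C4. Each atom of that double bond receives one hydrogen from the amine-borane: H3 passes from N3 to O5, and H6 passes from B6 to C4. The hydrogen on nitrogen ends on oxygen, and the hydrogen on boron ends on carbon. C4-O5 drops to a single bond, and the formaldehyde unit becomes the product `[CH3:4][OH:5]`, in which C4 carries three hydrogens and O5 carries the former H3. The other product, `[BH2:6][NH:3]C[Si](C)(C)C`, keeps the trimethylsilylmethyl group on N3 and the link between N3 and B6; N3 now carries one hydrogen, B6 carries two, and neither atom bears a formal charge. The silicon atom and its three methyl groups take no part in the bond changes as drawn. The drawing puts both hydrogen transfers in one step.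

No structure was relaxed in a solvent: each number there rests on single points at the gas-phase geometries and is set against the gas phase; energies are electronic, at B3LYP-D3(BJ)/def2-SVP, the barrier counted from the complex of the two partners; 0.5 kcal/mol or less counts as about the same. For the transfer of H3 and H6, the calculation finds a barrier of 7.2 kcal/mol in the gas phase. For acetonitrile, the conductor-like model raises the barrier by 3.6 kcal/mol; SMD raises it by 4.3 kcal/mol. For toluene, the conductor-like model raises the barrier by 2.0 kcal/mol; SMD raises it by 1.7 kcal/mol. Of the two solvents in the conductor-like model, acetonitrile gives the higher barrier, by 1.6 kcal/mol. Charges are IAO charges. The named atoms are, as drawn, N3, B6, H3 and H6 of the amine-borane and C4 and O5 of formaldehyde; at them H3-O5 and H6-C4 form, H3-N3 and B6-H6 break, and C4-O5 drops to a single bond. The named atoms bear about as much charge, whatever its sign, at the transition state as at the reactant end of the path. Of every 100 steps computed alike whose named atoms bear about as much charge, signs aside, at the transition state, acetonitrile in the conductor-like model lowers the barrier in 48, leaves it about the same in 35 and raises it in 17: this step is one of the 17 with the higher barrier; in SMD acetonitrile raises this step's barrier.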